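Start with what is drawn. The first partner, `[CH2:2]=[O+:7][O-:4]`, is a bare methylene end, C2, joined to O7, which carries the terminal, formally negative O4. The second, `C[C:5](=[O:9])C(C)C`, is a ketone whose carbonyl carbon C5 bears a methyl group and an isopropyl group, with O9 as the carbonyl oxygen. In the product `CC(C)[C@@:5]1(C)[O:9][CH2:2][O:7][O:4]1` the bond C2-O9 forms and the bond O4-C5 forms. C2-O7 drops to a single bond, and O9-C5 drops to a single bond. The product ring has five members, three of them oxygen.

The forecaster reasoned that additions of this kind are easy in themselves. It reasoned that the two alkyl groups on C5 make that carbon a poorer target for O4, and that the barrier should therefore stand clearly above the separated molecules. For the reaction energy the forecaster argued that trading two pi bonds for two sigma bonds in an unstressed ring should release a great deal of energy, and that the alkyl groups would trim this somewhat.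

Before any number, the convention: energies are given in electronic energy at ωB97M-V/def2-TZVP//B3LYP-D3(BJ)/def2-SVP in the gas phase, unless something else is named, and a barrier is counted from the separated molecules. For the saddle point the calculation finds a barrier in electronic energy above the separated molecules at ωB97M-V/def2-TZVP//B3LYP-D3(BJ)/def2-SVP in the gas phase that comes to -10.4 kcal/mol. On the height of the climb, the blind forecast of 6.0 kcal/mol for the barrier in electronic energy above the separated molecules at ωB97M-V/def2-TZVP//B3LYP-D3(BJ)/def2-SVP in the gas phase was 16.4 kcal/mol too high. The whole step has a reaction energy of -58.2 kcal/mol in electronic energy between the separate, relaxed molecules of the two sides at ωB97M-V/def2-TZVP//B3LYP-D3(BJ)/def2-SVP in the gas phase. The blind forecast of -42.0 kcal/mol for the reaction energy in electronic energy between the separate, relaxed molecules of the two sides at ωB97M-V/def2-TZVP//B3LYP-D3(BJ)/def2-SVP in the gas phase was 16.2 kcal/mol too high.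

Now the kind of energy. With vibrations at their zero level included, one gets a barrier in electronic energy with zero-point energy above the separated molecules at ωB97M-V/def2-TZVP//B3LYP-D3(BJ)/def2-SVP in the gas phase that comes to -8.4 kcal/mol. The next kind is a barrier in enthalpy above the separated molecules at ωB97M-V/def2-TZVP//B3LYP-D3(BJ)/def2-SVP in the gas phase that comes to -9.2 kcal/mol. The free energy of activation is the free energy of the saddle point minus that of the chosen starting point, thermal and entropy terms included. Here it appears as a barrier in free energy (harmonic, 1 atm) above the separated molecules at ωB97M-V/def2-TZVP//B3LYP-D3(BJ)/def2-SVP in the gas phase that comes to 4.1 kcal/mol. Treating the soft vibrations differently gives a barrier in free energy (low modes after Grimme, 1 atm) above the separated molecules at ωB97M-V/def2-TZVP//B3LYP-D3(BJ)/def2-SVP in the gas phase that comes to 4.3 kcal/mol. Changing the standard state leaves a barrier in free energy (harmonic, 1 M) above the separated molecules at ωB97M-V/def2-TZVP//B3LYP-D3(BJ)/def2-SVP in the gas phase that comes to 2.2 kcal/mol.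

Then the starting point of the count. The two partners form a complex on the way to the saddle point, and from there the calculation has a barrier in electronic energy above the complex of the two partners at ωB97M-V/def2-TZVP//B3LYP-D3(BJ)/def2-SVP in the gas phase that comes to 0.9 kcal/mol. From that same complex there is a barrier in free energy (harmonic, 1 M) above the complex of the two partners at ωB97M-V/def2-TZVP//B3LYP-D3(BJ)/def2-SVP in the gas phase that comes to 3.0 kcal/mol.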